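Start with what the forecaster could see: the structures, the bonds that change and what was asked. What could it not see? Any number of the calculation. You get the same view now: `[C@H]1(C(=Nc2c1cccc2C(C)C)[C:5]([O-:4])=O)c1ccc(CS(C)(=O)=O)c(c1)Cl.[CH3:3][Br:2]>>[CH3:3][O:4][C:5](C1[C@@H](c2ccc(c(Cl)c2)CS(=O)(C)=O)c2cccc(C(C)C)c2N=1)=O.[Br-:2]`. In kind, the step is a substitution of halide by a carboxylate. Read the labels with me. O4 is the charged oxygen of the carboxylate on C5, and C3 is the methyl carbon of the bromomethane, bonded to Br2. The bond O4-C3 forms and the bond C3-Br2 breaks.

How would you reason from there? The forecaster pictured O4 attacking C3 from the side opposite Br2. It reasoned that the methyl carbon would offer O4 open access. The forecaster mistakenly argued that the ring and its aryl substituent would spread the charge of the carboxylate, which they can stabilise inductively but cannot delocalise by resonance. On the forecaster's premise, that spreading should make the substrate a weaker nucleophile and raise the barrier somewhat. Charge would also have to move from the carboxylate onto bromide, and that should cost something. The forecaster expected a clearly exothermic step because methyl should bind carboxylate oxygen much more strongly than bromide. From that it reasoned that the transition state should be somewhat early to central. The forecaster then guessed a barrier from these costs and that gain. It expected C3-Br2 to be stretched beyond its usual length at the saddle point, and it expected O4-C3 to be long beyond a normal ester single bond.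

Now to the calculation. OrbMol v2 (a neural network potential) yielded the energies and structures. For the energies, barriers count from the partners' complex, as gas-phase free energy (low modes treated after Grimme, 298 K, 1 atm), except where stated. So how large is the barrier? This step has a barrier that comes to 18.2 kcal/mol. The blind forecast of 14.0 kcal/mol for the barrier lies 4.2 kcal/mol under the calculated value. The path was followed from a single initial conformer.

How far have the bonds changed at the transition state? GFN2-xTB yielded the Wiberg bond orders and the charges. The computation yields an O4-C3 bond order of 0.32 in the transition state, a C3-Br2 bond order of 0.58 and a C5-O4 bond order of 1.41. And the two partners? Here the substrate has given up charge at the transition state, and the bromomethane has taken up charge at the saddle point.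

Now you can turn to the lengths, with the bond to bromine next. The optimised structures have C3-Br2 of length 1.96 Å at the reactant end and C3-Br2 at 2.41 Å at the saddle point. The guess of 2.30 Å for C3-Br2 is 0.11 Å shorter than the calculated value. What about the bond to oxygen? Here you find an O4-C3 length of 1.43 Å at the end of the path and O4-C3 at 1.99 Å in the transition structure. The guess of 2.03 Å for O4-C3 is 0.04 Å longer than the calculated value. The potential imitates ωB97M-V with def2-TZVPD.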